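We have two bonds to make in `CO[C:1]1=[CH:2]C[CH:5]=[CH:9]1.CCC[CH:8]=[O:3]>>CCC[C@@H:8]1[C@H:2]2C[C@H:5]([CH:9]=[C:1]2OC)[O:3]1`: C2-C8 and C5-O3. Alongside those, C8-O3 drops to a single bond, C2-C1 and C9-C5 drop to single bonds, and C1-C9 rises to a double bond.

Let us read the left side slowly. In `CO[C:1]1=[CH:2]C[CH:5]=[CH:9]1` the five-membered ring carries the methoxy group on C1, C2-C1 and C9-C5 are drawn double, and C1-C9 is drawn single between them, which leaves C2 and C5 as the two ends of the unit that reacts. In `CCC[CH:8]=[O:3]` C8 carries the propyl group and C8-O3 is drawn double. So C8 joins C2 and O3 joins C5, and the right side, `CCC[C@@H:8]1[C@H:2]2C[C@H:5]([CH:9]=[C:1]2OC)[O:3]1`, keeps the methoxy group on C1, now on the new double bond. The step drawn here, read from left to right, is a hetero-Diels-Alder reaction of a diene with a heterodienophile.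

We locate the saddle point and the minima on both sides at B3LYP-D3(BJ)/def2-SVP in the gas phase, and every other level on our board is a single point on those geometries. At that saddle point the reacting atoms form a ring of six atoms, and the arrangement is endo. How high does the barrier stand? How far does that number differ from one level to the next? And what reaction energy does each level give for the two sides?

Unless something else is named, an energy here is an electronic energy at B3LYP-D3(BJ)/def2-SVP in the gas phase and a barrier is counted from the separated molecules. We take the shifts now, one name at a time, each name with its basis sets side by side, and the geometry's own level serves as the reference throughout. Opening the board, going from B3LYP-D3(BJ)/def2-SVP to PBE0-D3(BJ)/def2-SVP//B3LYP-D3(BJ)/def2-SVP, in electronic energy in the gas phase, lowers the barrier, counted from the separated molecules, by 2.6 kcal/mol. Keeping that name and taking its other basis set, going from B3LYP-D3(BJ)/def2-SVP to PBE0-D3(BJ)/def2-TZVP//B3LYP-D3(BJ)/def2-SVP, in electronic energy in the gas phase, moves the barrier, counted from the separated molecules, by 0.2 kcal/mol: the two values count as about the same. The next name gets the same treatment, and going from B3LYP-D3(BJ)/def2-SVP to ωB97X-D/def2-SVP//B3LYP-D3(BJ)/def2-SVP, in electronic energy in the gas phase, raises the barrier, counted from the separated molecules, by 2.4 kcal/mol. With its other basis set, going from B3LYP-D3(BJ)/def2-SVP to ωB97X-D/6-311+G(d,p)//B3LYP-D3(BJ)/def2-SVP, in electronic energy in the gas phase, raises the barrier, counted from the separated molecules, by 4.0 kcal/mol. The last name on the board has a single entry: going from B3LYP-D3(BJ)/def2-SVP to M06-2X/6-311+G(d,p)//B3LYP-D3(BJ)/def2-SVP, in electronic energy in the gas phase, raises the barrier, counted from the separated molecules, by 3.5 kcal/mol.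

Now the barriers themselves, in the same order. Our reference entry is a 14.9 kcal/mol barrier above the separated molecules, in electronic energy at B3LYP-D3(BJ)/def2-SVP in the gas phase. The first column holds a 12.3 kcal/mol barrier above the separated molecules, in electronic energy at PBE0-D3(BJ)/def2-SVP//B3LYP-D3(BJ)/def2-SVP in the gas phase. Beside it stands a 14.7 kcal/mol barrier above the separated molecules, in electronic energy at PBE0-D3(BJ)/def2-TZVP//B3LYP-D3(BJ)/def2-SVP in the gas phase. The next column holds a 17.3 kcal/mol barrier above the separated molecules, in electronic energy at ωB97X-D/def2-SVP//B3LYP-D3(BJ)/def2-SVP in the gas phase. Beside that stands an 18.9 kcal/mol barrier above the separated molecules, in electronic energy at ωB97X-D/6-311+G(d,p)//B3LYP-D3(BJ)/def2-SVP in the gas phase. The last column holds an 18.4 kcal/mol barrier above the separated molecules, in electronic energy at M06-2X/6-311+G(d,p)//B3LYP-D3(BJ)/def2-SVP in the gas phase.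

That leaves the two ends of the path, and we keep the same order for them. Our reference entry here is a -11.1 kcal/mol reaction energy between the separate, relaxed molecules of the two sides, in electronic energy at B3LYP-D3(BJ)/def2-SVP in the gas phase. The first column holds a -19.4 kcal/mol reaction energy between the separate, relaxed molecules of the two sides, in electronic energy at PBE0-D3(BJ)/def2-SVP//B3LYP-D3(BJ)/def2-SVP in the gas phase. Beside it stands a -14.7 kcal/mol reaction energy between the separate, relaxed molecules of the two sides, in electronic energy at PBE0-D3(BJ)/def2-TZVP//B3LYP-D3(BJ)/def2-SVP in the gas phase. The next column holds a -16.1 kcal/mol reaction energy between the separate, relaxed molecules of the two sides, in electronic energy at ωB97X-D/def2-SVP//B3LYP-D3(BJ)/def2-SVP in the gas phase. Beside that stands a -11.7 kcal/mol reaction energy between the separate, relaxed molecules of the two sides, in electronic energy at ωB97X-D/6-311+G(d,p)//B3LYP-D3(BJ)/def2-SVP in the gas phase. The last column holds a -13.2 kcal/mol reaction energy between the separate, relaxed molecules of the two sides, in electronic energy at M06-2X/6-311+G(d,p)//B3LYP-D3(BJ)/def2-SVP in the gas phase.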